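The problem as it is set: for the step `C[c:3]1[n:4][n:6][c:9](N)[n:5]1[CH3:8]>>C[C:3]1([CH3:8])[N:4]=[N:6][C:9](N)=[N:5]1`, how high is the barrier above the reactant, and where does the transition state stand between the two sides? The answer is wanted in the following convention. The RGD1 data set gives the saddle point and the energies: electronic energies at B3LYP-D3/TZVP in the gas phase, each side as the set optimised it. Ours, on the set's geometries, are the bond orders (Wiberg, IAO basis) and the IAO charges, at B3LYP-D3(BJ)/def2-SVP. The set assigned the saddle point to this reaction with a trained classifier, and it reports no path followed from it at a DFT level.

The solution begins with the drawn structures. The reactant is a five-membered ring of two carbons and three nitrogens; N5 bears the methyl carbon C8, and the neighbouring ring carbon C3 bears a methyl group of its own. In the product C3 bears both methyl groups and has four single bonds. C8-N5 breaks and C3-C8 forms. C3, N5 and C8 make up a ring of three atoms at the saddle point, so the step is a shift of a methyl group between neighbouring ring atoms.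

How high should the barrier be? The forecaster reasoned that the product gives up the cyclic delocalisation of the reactant and should therefore lie above it. It reasoned that a methyl carbon bridging two ring atoms would overlap poorly with both, and that the amino group on C9 could not offset this. A very high barrier was expected.

The calculation gives a barrier above the reactant that comes to 63.7 kcal/mol. On the barrier: the blind forecast of 65.0 kcal/mol for the barrier lies 1.3 kcal/mol over the calculated value and counts as a hit. The two sides are separated by a 10.3 kcal/mol reaction energy. For the back reaction the calculation gives a 53.4 kcal/mol reverse barrier above the product.

Where does the methyl carbon sit at the saddle point? The forecaster pictured it roughly equally shared between its two partners, with both partial bonds expected to be long. It reasoned that the carbon-nitrogen distance should be the shorter of the two, because that kind of bond was thought to be the shorter one when intact.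

The calculated saddle point shows lengths of 1.98 Å for C3-C8 and 1.97 Å for C8-N5 at the transition state. On the forming bond: the forecast of 2.05 Å for C3-C8 is 0.07 Å longer than the calculated value and counts as a hit. On the breaking bond: the forecast of 1.95 Å for C8-N5 is 0.02 Å shorter than the calculated value and counts as a hit. The bond orders there are a C3-C8 bond order of 0.43 and a C8-N5 bond order of 0.43. On the position of the saddle point: on average the two forming and breaking bonds stand at 51% of their change in bond order, and the transition state is central.

In short: a barrier of 63.7 kcal/mol above the reactant at B3LYP-D3/TZVP; a central transition state.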